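`[Rh+2:4]<-1<-2<-3<-4(<-[n:1]5c(-c6[cH:3]cccn6)ccnc5Sc5ccc(Cl)c(c5)Cl)([O:5]C(C(C)(C)C)=[O:6])<-[c]5([c]1([c-]4([c]3([c]25C)C)C)C)C`

A: Both sides of this step keep the ring with five methyl groups on Rh4, the pyrimidine on Rh4 through N1, O5 of the pivalate, and the sulfur link from the pyrimidine to the dichlorophenyl group.

B: Here it is, with the pyridine ring carrying C3 as the neighbour of the pyrimidine: `[Rh+2:4]<-1<-2<-3<-4(<-[n:1]5c(-c6[cH:3]cccn6)ccnc5Sc5ccc(Cl)c(c5)Cl)([O:5]C(C(C)(C)C)=[O:6])<-[c]5([c]1([c-]4([c]3([c]25C)C)C)C)C>>[Rh+2:4]<-1<-2<-3<-45(<-[n:1]6c(-c7nccc[c:3]75)ccnc6Sc5cc(c(Cl)cc5)Cl)(<-[c]5(C)[c-]4(C)[c]1(C)[c]3(C)[c]25C)<-[O:5]=C(C(C)(C)C)[OH:6]`.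

A: The origin of both energies and geometries is OrbMol v2, which is a neural network potential.

B: An arrow shows a ligand atom that lends electrons to the metal, and arrows from neighbouring carbons stand for one side-on hold. The ligands of Rh4 at the start include pentamethylcyclopentadienyl and pivalate. The system bears one positive charge overall, with no counterion.

A: In the drawing Rh4-C3 and H3-O6 form while C3-H3 breaks.

B: In kind, the step is a metalation of an aromatic carbon by rhodium, with the proton passed to a bound carboxylate.

A: The forecaster had the drawing, the type of step and a note on the start, and no number.

B: The forecaster took the metal for a cationic, electron-poor rhodium centre and the pivalate for a strong internal base, with O6 able to reach H3 through a six-membered arrangement, and so it pictured a concerted, base-assisted cleavage instead of oxidative addition. It judged the five-membered metallacycle spanning N1, two linking carbons and C3 a favourable closure, though the two heteroaryl rings had to come nearly coplanar beside the crowded metal. It supposed that the starting minimum kept the pivalate chelating or strongly stabilised, which charged an opening cost to the barrier. It also weighed the electron-poor pyridine ring, which made H3 more acidic but gave the metal less electron donation early on, and it settled on a moderate barrier. For the final form it set the strong new bond from metal to carbon against neutral pivalic acid on O5, a poorer ligand than the anionic carboxylate with the charge less well stabilised, and it thought the step close to thermoneutral and slightly uphill. It pictured a fairly central saddle, with the metal-carbon bond almost formed, C3-H3 substantially stretched, and H3 still closer to carbon than to O6.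

A: OrbMol v2 imitates ωB97M-V/def2-TZVPD, and a small network taught at that level on like steps corrected its electronic energies.

B: The start is the form with one carboxylate arm free, and the cost of reaching it from the chelate is left out. The electronic energies contain no zero-point energy, while a hydrogen moves in this step.

A: Values are gas-phase electronic energy, counted from the first minimum.

B: The computation returns an activation barrier of 5.8 kcal/mol.

A: One initial conformer lies behind the barrier.

B: The guess of 18.0 kcal/mol for the barrier proved 12.2 kcal/mol too high.

A: Where does the energy end?

B: Counted from the start, the final form is 11.6 kcal/mol lower. On end minus start the forecaster gave 2.0 kcal/mol, which is 13.6 kcal/mol too high.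

A: How far has the metal come toward C3?

B: Rh4-C3 comes to 2.24 Å at the top of the barrier, against 2.68 Å in the starting form and 2.04 Å in the final form. On Rh4-C3 at the saddle point the forecaster said 2.21 Å, which is 0.03 Å too short.

A: And the hydrogen in transit?

B: C3-H3 moves from 1.09 Å in the starting form to 1.31 Å at the top of the barrier. H3-O6 is 1.35 Å at the top of the barrier and 0.98 Å in the final form. On C3-H3 at the saddle the forecaster said 1.36 Å, which is 0.05 Å too long.

A: What do the other contacts on the metal do?

B: Rh4-N1 is 2.15 Å in the starting form, 2.14 Å at the top of the barrier and 2.13 Å in the final form. At the top of the barrier Rh4-O5 measures 2.09 Å; it is 2.03 Å in the starting form and 2.16 Å in the final form.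

A: And the angles?

B: The angle C3-H3-O6 measures 164° at the top of the barrier. The angle N1-Rh4-C3 is 76° at the top of the barrier and 78° in the final form. The angle O5-Rh4-C3 measures 101° at the top of the barrier.

A: Only this one step of the cycle was computed.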